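Which bonds have to be made and broken in `C[N+:3](C)([CH2:5][C:4](F)=[CH2:1])[O-:6]>>C[N:3](C)[O:6][CH2:1][C:4](F)=[CH2:5]`?

As drawn, from left to right, this step is a [2,3]-Meisenheimer rearrangement of an allylic amine oxide. The bond to make is C1-O6, and the bond to break is C5-N3. C1-C4 drops to a single bond, and C4-C5 rises to a double bond. The reactant, `[CH2:1]=[C:4](F)[CH2:5][N+:3](C)(C)[O-:6]`, is an amine oxide: N3 carries a positive formal charge, O6 carries a negative one, and N3 also bears two methyl groups. C5 is a methylene joined to N3 and to C4, C4 bears a fluorine, and C1 is the methylene end of the double bond to C4. In the product, `[CH2:5]=[C:4](F)[CH2:1][O:6][N:3](C)C`, O6 bears C1 and N3, neither N3 nor O6 carries a formal charge, and C5 is the methylene end of the double bond to C4.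

In this class one molecule passes through the saddle point; its barriers here are measured from the reactant at its lowest located minimum, at B3LYP-D3(BJ)/def2-SVP, gas phase, on that level's own geometries and harmonic frequencies. The energy that vibrations keep at absolute zero, the zero-point energy, differs between starting point and saddle point: that difference is added to the electronic barrier. This step's correction, -1.8 kcal/mol, is the barrier with zero-point energy, 10.0 kcal/mol, less the electronic barrier, 11.8 kcal/mol. 91 steps of the class are counted: their median correction is -1.5 kcal/mol, and four of five run from -1.9 kcal/mol to -0.9 kcal/mol; this step's correction lies inside that range. Take 1.5 kcal/mol off a further step's electronic barrier to estimate its barrier with zero-point energy; of the class's counted steps at least four in five lay within the margin, 0.6 kcal/mol. Tried on this step: 11.8 kcal/mol with 1.5 kcal/mol taken off comes to 10.3 kcal/mol; the calculation gives 10.0 kcal/mol: 0.3 kcal/mol off, inside the margin. On the same geometries the more reliable ωB97M-V/def2-TZVP gives this step an electronic barrier of 23.9 kcal/mol.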